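The forecaster could see the structures and the bonds that change, and it saw no number of the calculation. You have the same drawing in front of you: `N#CC[N:7]=[N+:1]=[N-:8].CC(C)O[CH:3]=[C:4](C)C>>CC(C)O[C@H:3]1[N:8]=[N:1][N:7](CC#N)[C:4]1(C)C`. The step drawn here, read from left to right, is a 1,3-dipolar cycloaddition of an azide to an alkene. Partner A is `N#CC[N:7]=[N+:1]=[N-:8]`, which bears N1, N7 and N8, and partner B is `C[C:4](C)=[CH:3]OC(C)C`, which bears C3 and C4.

Read the drawing with me. N7 carries the cyanomethyl group, and N8 is the bare end of the azide. C3 carries the alkoxy oxygen, and C4 carries two methyl groups. Two bonds form, N7-C4 and N8-C3, so a ring of five atoms closes.

Where would a reader with only this drawing begin? The forecaster reasoned that the alkoxy group would push electron density onto C4. It reasoned that the highest occupied orbital of the alkene would meet the lowest unoccupied orbital of the azide, but it mistakenly put the largest coefficient of that orbital on N7, whereas in an azide the bare end, here N8, has the larger one. On that premise, N7-C4 should be the bond that runs ahead, and N8-C3 should trail it. The forecaster expected the cyano group to lower the unoccupied orbital and to help the barrier somewhat. It expected the two methyl groups on C4 to push the barrier back up. How high, then? The forecaster concluded that these opposing pushes would settle on one figure for the climb from the complex. It pictured N7-C4 as the shorter of the two forming bonds at the saddle point. The forecaster judged from those lengths that the transition state would be central.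

Now you can turn to the calculation. The path runs in one stage. Begin with the bond that closes onto C4: the optimised saddle point has N7-C4 at 2.21 Å at the transition state. The forecast of 2.05 Å for N7-C4 proved 0.16 Å too short. Turn to the bond at the bare end of the azide, and you meet N8-C3 at 2.16 Å. The forecast of 2.40 Å for N8-C3 proved 0.24 Å too long.

How far have those bonds come? The bond orders are of Wiberg's kind, in the IAO basis and the charges are IAO charges, at B3LYP-D3(BJ)/def2-SVP. The saddle point carries an N7-C4 bond order of 0.27 at the transition state and an N8-C3 bond order of 0.34. The forecast that N7-C4 would run ahead does not hold: by these bond orders, N8-C3 leads. On average the two forming bonds stand at 33% of their change in bond order. The blind forecast that the transition state would be central does not hold: the transition state is early.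

What does it cost to reach that point? Fix the ground rules for the energies: the setting, unless another is named: electronic energy, ωB97M-V/def2-TZVP//B3LYP-D3(BJ)/def2-SVP, the gas phase, with a barrier measured from the complex of the two partners. Partner A pays an electronic distortion energy of partner A of 23.9 kcal/mol at B3LYP-D3(BJ)/def2-SVP in the gas phase. Partner B pays an electronic distortion energy of partner B of 10.1 kcal/mol at B3LYP-D3(BJ)/def2-SVP in the gas phase. The meeting of the two brings an electronic interaction energy of -21.1 kcal/mol between the two distorted partners at the transition state at B3LYP-D3(BJ)/def2-SVP in the gas phase. Over the whole step, the ring closure comes with a -27.6 kcal/mol reaction energy in electronic energy between the minima at the two ends of the path at ωB97M-V/def2-TZVP//B3LYP-D3(BJ)/def2-SVP in the gas phase.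

And the barrier? Counted from the separated molecules, the calculation gives a barrier of 13.0 kcal/mol in electronic energy above the separated molecules at B3LYP-D3(BJ)/def2-SVP in the gas phase. Counted from the complex, the climb comes out as a barrier of 26.0 kcal/mol in electronic energy above the complex of the two partners at ωB97M-V/def2-TZVP//B3LYP-D3(BJ)/def2-SVP in the gas phase. The blind forecast of 19.0 kcal/mol for the barrier in electronic energy above the complex of the two partners at ωB97M-V/def2-TZVP//B3LYP-D3(BJ)/def2-SVP in the gas phase proved 7.0 kcal/mol too low.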